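The groups at the reacting atoms can be read straight from the labelled reaction, `C[C@@H:5](C(=O)C(F)(F)F)[c:3]1[n:4][o:7][c:6](=O)[o:9]1>>C[C@@H:5](C(=O)C(F)(F)F)[N:4]=[C:3]=[O:9].O=[C:6]=[O:7]`. As drawn, from left to right, this step is a loss of carbon dioxide from a dioxazolone to an isocyanate (the Lossen type).

The reactant is built on a five-membered ring of C3, N4, O7, C6 and O9, with one exocyclic carbonyl oxygen on C6. C3 stands between N4 and O9 in that ring and carries the ring's one substituent, through C5. C5 is a stereocentre: it bears a methyl group, a hydrogen and a carbonyl carbon that in turn carries a trifluoromethyl group, and its fourth bond goes to C3. N4 has no substituent outside the ring; its ring neighbours are C3 and O7. O7 links N4 to C6, and O9 links C6 to C3, which places C6 between two ring oxygens, with its carbonyl oxygen as third partner.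

Three bonds break: C5-C3, N4-O7 and C6-O9. The ring contains two of these, and C5-C3 is the bond to the substituent. One bond forms, C5-N4. C3-O9 rises to a double bond, and O7-C6 rises to a double bond.

The ring is gone, and two molecules stand on the product side. In the isocyanate `C[C@H:5]([N:4]=[C:3]=[O:9])C(=O)C(F)(F)F`, N4 bears C5 and C3, and C3 bears N4 and O9 as its two partners. Carbon dioxide, `O=[C:6]=[O:7]`, consists of C6 with O7 and its original carbonyl oxygen. The methyl group, the hydrogen and the trifluoromethyl-bearing carbonyl carbon stay on C5, and the labelled drawing keeps the same sense of chirality there, with N4 in the place of C3.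

Electronic energies in the gas phase, barriers from the reactant at its lowest located minimum; both levels on geometries from B3LYP-D3(BJ)/def2-SVP. This step's barrier reads 44.5 kcal/mol at M06-2X/def2-TZVP and 40.7 kcal/mol at ωB97M-V/def2-TZVP, a move by -3.8 kcal/mol. The 132 steps of its class computed alike show -4.2 kcal/mol in the median for that change, eight of ten between -4.8 kcal/mol and -3.6 kcal/mol: this step lies inside that span. In eight of ten or more of these steps the class's median, added to the barrier at M06-2X/def2-TZVP, gave the barrier at ωB97M-V/def2-TZVP to within 0.6 kcal/mol: on a next step of the class computed alike allow for that much. For this step too the sum came within the allowance: 40.3 kcal/mol, 0.4 kcal/mol from its barrier at ωB97M-V/def2-TZVP.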